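The forecaster's first thought was of the silicon atom and of where it would go. This is the step it had in front of it: `C[C:6](=[O:9])[C@H:2](C(F)(F)F)[SiH:8](C)C>>C/[C:6]([O:9][SiH:8](C)C)=[CH:2]\C(F)(F)F`. The step drawn here, read from left to right, is a 1,3-shift of a silyl group from carbon to oxygen.

What can be read off the drawing before anything is estimated? On the left, Si8 is bonded to C2, which also bears the trifluoromethyl group and a hydrogen. C2 is joined to C6, the carbonyl carbon, which carries a methyl group and O9. Si8 itself carries two methyl groups and a hydrogen. On the right, Si8 is bonded to O9. So the bond Si8-C2 breaks and the bond Si8-O9 forms, while C2-C6 rises to a double bond and C6-O9 drops to a single bond. The drawing settles that much and no more. Three things still have to be known: how high the climb is, how long the two silicon bonds are at the saddle point, and where on the way that saddle point lies.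

On the climb, the forecaster reasoned that C2 would take on carbanion-like character as silicon moved toward oxygen. It expected the trifluoromethyl group to stabilize that negative charge strongly through induction, and it expected a lower barrier for that reason. The two methyl groups and the hydrogen should leave silicon accessible to the incoming oxygen, and this too should help the barrier. The forecaster expected the methyl group on C6 to matter little. It reasoned that a shift of this kind would still be costly, and it concluded that the trifluoromethyl group would bring the cost down from what the parent case would need.

On the saddle point, the forecaster reasoned that little besides the silicon would have to move. It concluded that the transition state would be central, with silicon roughly midway between carbon and oxygen. It expected the breaking bond to be clearly stretched at that point. It expected the forming bond to be still noticeably longer than a normal bond between silicon and oxygen.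

Each of these claims now needs its number. What length does the breaking bond have to start from? The starting point is Si8-C2 measuring 1.94 Å at the reactant end of the path. And at the saddle? The saddle point shows Si8-C2 measuring 2.28 Å at the transition state. The forecast of 2.30 Å for Si8-C2 was 0.02 Å too long, which counts as a hit.

The new bond needs the same scrutiny. The optimised saddle structure has Si8-O9 measuring 1.99 Å; the forecast of 2.00 Å for Si8-O9 was 0.01 Å too long, which counts as a hit. The finished bond shows Si8-O9 measuring 1.70 Å at the product end of the path.

What does the step cost, and what does it return? What follows is electronic energy at ωB97M-V/def2-TZVP on geometries from B3LYP-D3(BJ)/def2-SVP in the gas phase wherever nothing else is named, with each barrier counted from the reactant at its lowest located minimum. The balance of the step is a -9.4 kcal/mol reaction energy in electronic energy between the separate, relaxed molecules of the two sides at ωB97M-V/def2-TZVP//B3LYP-D3(BJ)/def2-SVP in the gas phase. The climb comes out as a barrier in electronic energy above the reactant at its lowest located minimum at ωB97M-V/def2-TZVP//B3LYP-D3(BJ)/def2-SVP in the gas phase that comes to 27.1 kcal/mol. The blind forecast of 27.0 kcal/mol for the barrier in electronic energy above the reactant at its lowest located minimum at ωB97M-V/def2-TZVP//B3LYP-D3(BJ)/def2-SVP in the gas phase was 0.1 kcal/mol too low, which counts as a hit.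

Lengths and energies still leave open how the saddle point is built, and that calls for a measure of the bonds themselves. By bond order is meant the Wiberg bond order in the IAO basis, by charge the IAO charge, at B3LYP-D3(BJ)/def2-SVP. The two bonds at silicon stand at Si8-O9 with a bond order of 0.42 at the transition state and Si8-C2 with a bond order of 0.37. What of the two bonds that silicon leaves behind? The same structure has C2-C6 with a bond order of 1.25 and C6-O9 with a bond order of 1.47.

Do the two atoms of the new bond carry a changed charge? Silicon goes from Si8 with a charge of 0.96 e at the reactant end of the path to Si8 with a charge of 1.05 e at the transition state. Its partner goes from O9 with a charge of -0.41 e at the reactant end of the path to O9 with a charge of -0.45 e at the transition state.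

How is the change spread along the path? Along the path the bonds change in one stage. And how far have the two silicon bonds come at the saddle point? Si8-O9 has made 55% of its change in bond order at the transition state, and Si8-C2 has made 53% of its change in bond order. On average the two forming and breaking bonds stand at 54% of their change in bond order. The blind forecast that the transition state would be central holds: the transition state is central.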